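Two cyano groups on one ring carbon and a difluorophenyl group on the ring nitrogen stand out in the structures of this step as drawn: `N#C[C:6]1(C#N)[CH2:7][N:8]1c1cc(F)cc(F)c1>>N#C[C-:6](C#N)[N+:8](c1cc(F)cc(F)c1)=[CH2:7]`. As drawn, from left to right, this step is a ring opening of an aziridine to an azomethine ylide.

The reactant, `N#C[C:6]1(C#N)[CH2:7][N:8]1c1cc(F)cc(F)c1`, is a neutral molecule with a three-membered ring made up of C6, C7 and N8. C6 is a quaternary ring carbon: besides its ring neighbours C7 and N8, it carries both cyano groups, each attached through its carbon. C7 is a methylene carbon, with two hydrogens and no other substituent. N8 has three single bonds, to C6, to C7 and to one carbon of the benzene ring, and it bears no hydrogen. That benzene ring has two fluorine atoms, each meta to the carbon bonded to N8, and hydrogens at its other three open positions.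

C6-C7 breaks, and this opens the three-membered ring. N8 and C6 remain joined by a single bond as drawn. N8-C7 rises to a double bond. The cyano groups and the fluorinated benzene ring are drawn unchanged on both sides, and reactant and product are isomers. In the product, `[CH2:7]=[N+:8](c1cc(F)cc(F)c1)[C-:6](C#N)C#N`, N8 bears a formal positive charge and C7 is a methylene end doubly bonded to it, while C6 bears a formal negative charge and has three neighbours: N8 and the two cyano carbons.

Counted from the reactant at its lowest located minimum: electronic energies, gas phase, geometries from B3LYP-D3(BJ)/def2-SVP throughout. From B3LYP-D3(BJ)/def2-SVP to B3LYP-D3(BJ)/def2-TZVP this step's barrier goes from 24.9 kcal/mol to 25.6 kcal/mol: by +0.7 kcal/mol. The 57 steps of its class computed alike show +0.6 kcal/mol in the median for that change, eight of ten between 0.0 kcal/mol and +0.6 kcal/mol: this step lies over the upper end of that span. Add the class's median to a barrier at B3LYP-D3(BJ)/def2-SVP: in eight of ten or more of these steps the sum lay within 0.6 kcal/mol of the barrier at B3LYP-D3(BJ)/def2-TZVP; on a next step of the class allow for as much. Held against this step: the sum, 25.5 kcal/mol, lies 0.1 kcal/mol from the barrier at B3LYP-D3(BJ)/def2-TZVP, 25.6 kcal/mol: inside the allowance. This step's barrier is better taken from ωB97M-V/def2-TZVP, which on the same geometries gives 33.3 kcal/mol.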